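`[CH:8]#[N+:7][O-:6].C[N:9]=[CH2:4]`

I start with the ring of five atoms in which the bonds change: O6, N7, C8, N9 and C4. The step as drawn is `[CH:8]#[N+:7][O-:6].C[N:9]=[CH2:4]>>C[N:9]1[CH:8]=[N:7][O:6][CH2:4]1`.

The step drawn here, read from left to right, is a 1,3-dipolar cycloaddition of a nitrile oxide to an imine. Partner A is `[CH:8]#[N+:7][O-:6]`, which bears O6, N7 and C8, and partner B is `[CH2:4]=[N:9]C`, which bears C4 and N9.

Now I read the drawing. C8 carries one hydrogen. N9 carries a methyl group, and C4 is a methylene end. O6 bears the formal negative charge and N7 the formal positive one. C8-N9 forms. O6-C4 forms. Two new bonds close the ring. N9-C4 drops to a single bond. C8-N7 is drawn triple on the left and double on the right.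

That leaves me with open questions. Which of the two new bonds changes sooner? How far has each come at the transition state? Which partner gives electrons? What does it cost to bend each partner? How high is the climb, and where does the step end?

I take the geometry next. The optimised structure has C8-N9 at 2.01 Å and O6-C4 at 2.51 Å at the transition state. For scale, the path closes with C8-N9 at 1.38 Å at the product end of the path and O6-C4 at 1.42 Å.

Lengths alone leave me short of a measure of progress, so I turn to bond orders. The bond orders are of Wiberg's kind, in the IAO basis and the charges are IAO charges, at B3LYP-D3(BJ)/def2-SVP. The bond order of C8-N9 at the transition state, 0.35, is larger than that of O6-C4, 0.16. C8-N9 stands at 30% of its change in bond order at the transition state, and O6-C4 stands at 16% of its change in bond order. The bonds of the old framework stand at a C8-N7 bond order of 2.14, an N9-C4 bond order of 1.77 and an N7-O6 bond order of 1.39.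

Now the sequence. Along the path C8-N9 changes before O6-C4. The path runs in two stages through a single transition state, with no minimum between them. The transition state is early.

Next, the flow of electrons. Partner B has given up 0.10 e of charge at the transition state, and partner A has taken up 0.10 e of charge at the transition state.

I move on to energies. Unless something else is named, an energy here is an electronic energy at ωB97M-V/def2-TZVP on geometries from B3LYP-D3(BJ)/def2-SVP in the gas phase, and a barrier is counted from the complex of the two partners.

What does the bending cost? The electronic distortion energy of partner A at B3LYP-D3(BJ)/def2-SVP in the gas phase, 18.3 kcal/mol, is larger than that of partner B, 1.1 kcal/mol. The 18.3 kcal/mol of electronic energy to distort partner A, the 1.1 kcal/mol of electronic energy to distort partner B and the electronic interaction energy of -9.9 kcal/mol between them add up to the barrier of 9.5 kcal/mol in electronic energy above the separated molecules at B3LYP-D3(BJ)/def2-SVP in the gas phase.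

So how high is the climb? The calculation gives a barrier of 16.5 kcal/mol in electronic energy above the complex of the two partners at ωB97M-V/def2-TZVP//B3LYP-D3(BJ)/def2-SVP in the gas phase.

Where does the step end? The computed path finishes with a -42.0 kcal/mol reaction energy in electronic energy between the minima at the two ends of the path at ωB97M-V/def2-TZVP//B3LYP-D3(BJ)/def2-SVP in the gas phase.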